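`C[C:2](C)=[O+:1][O-:5].Fc1cc(F)cc(C[OH:3])c1`

Two methyl groups sit on C2, and a benzylic methylene group sits on O3, in the reaction as drawn: `C[C:2](C)=[O+:1][O-:5].Fc1cc(F)cc(C[OH:3])c1>>C[C:2](C)([O:1][OH:5])[O:3]Cc1cc(F)cc(F)c1`.

As drawn, from left to right, this step is an addition of the O-H bond of a single water or alcohol molecule across a carbonyl oxide, computed in the gas phase.

What are the two molecules on the left? One is `C[C:2](C)=[O+:1][O-:5]`, whose core is a chain of three heavy atoms in which C2 is doubly bonded to O1 and O1 is singly bonded to O5. O1 carries the positive formal charge, O5 carries the negative one, and C2 bears no hydrogen. The other is `[OH:3]Cc1cc(F)cc(F)c1`, a six-membered benzene ring with a hydroxymethyl arm. Its two fluorine atoms stand on the ring carbons meta to that arm, with one unsubstituted ring carbon between each of them and the carbon that holds the arm. O3 is the hydroxyl oxygen of this molecule, and H3 is its hydrogen.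

What stands on the right? A single molecule, `C[C:2](C)([O:1][OH:5])[O:3]Cc1cc(F)cc(F)c1`, with no formal charges. Its C2 has four single bonds: to O1, to O3 and to two methyl carbons. O1 is joined to O5, and O5 ends in H3, which makes a hydroperoxy group. O3 bridges C2 and the methylene carbon of the difluorobenzyl group.

Which bonds differ between the two sides? Two bonds form, C2-O3 and O5-H3. One breaks, O3-H3, as H3 passes from O3 to O5. C2-O1 drops to a single bond.

The two levels differ in how the energy is computed, not in the structures: the geometries are those of B3LYP-D3(BJ)/def2-SVP; each reaction energy is taken between the separate, relaxed molecules of the two sides; the comparison is of electronic energies in the gas phase. This step's reaction energy reads -37.0 kcal/mol at B3LYP/def2-SVP and -43.8 kcal/mol at B3LYP-D3(BJ)/def2-SVP; the shift is -6.8 kcal/mol. Within the class, over 95 counted steps, the median shift is -4.5 kcal/mol and eight of ten fall between -6.9 kcal/mol and -2.8 kcal/mol; among those counted, this step lies inside that span. For a further step in this class, take 4.5 kcal/mol off the value at B3LYP/def2-SVP, and the result estimates that step's reaction energy at B3LYP-D3(BJ)/def2-SVP, allowing 2.4 kcal/mol (how far that span reaches from its median); what the margin covers is the shift's spread among the counted steps, not the error of either level. Worked on this step, -37.0 kcal/mol less 4.5 kcal/mol makes -41.5 kcal/mol; the value computed at B3LYP-D3(BJ)/def2-SVP is -43.8 kcal/mol, 2.3 kcal/mol away, inside the margin.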